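The bonds to make in `N#Cc1cccc([C:3]#[N+:9][O-:5])c1.CO[C:1]#[CH:7]>>CO[c:1]1[c:3](-c2cccc(C#N)c2)[n:9][o:5][cH:7]1` are C3-C1 and O5-C7: the carbon end of the dipole takes the alkyne carbon that carries oxygen, and the oxygen end of the dipole takes the alkyne carbon that carries hydrogen. The left-hand molecule is a benzene ring with two groups meta to each other, a cyano group and a nitrile oxide. The nitrile oxide is the working end. C3 is attached to the benzene ring and triple-bonded to N9, N9 has the formal positive charge, and O5, attached to N9, has the formal negative charge. The partner is methoxyacetylene, a terminal alkyne of two carbons: C1 has the methoxy group on it, and C7 has a single hydrogen. Two triple bonds, C3-N9 and C1-C7, give up their triple character as the new bonds form. What is new in the product is a ring of five atoms made up of C1, C3, N9, O5 and C7, with no formal charges left on N9 and O5. In that ring C3 bears the benzene ring, C1 bears the methoxy group and C7 bears the hydrogen.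

A card (the numbers of one class's reactions, counted together) of this reaction's class rests on 47 reactions that we have computed ourselves; each is, as drawn, a 1,3-dipolar cycloaddition of a nitrile oxide to an alkyne; all of them pair a nitrile oxide with a terminal alkyne; of each the card counts the path that bonds the substituted carbon of the alkyne to the carbon end of the dipole. At ωB97M-V/def2-TZVP//B3LYP-D3(BJ)/def2-SVP in the gas phase, all energies are electronic; a barrier counts from the separated molecules. Eight of ten barriers of the card lie between 10.7 kcal/mol and 16.7 kcal/mol; the median is 14.2 kcal/mol. With each member left out in turn, the median of the others misses its barrier by 1.9 kcal/mol on the mean and comes within two kcal/mol for 66% of them. This reaction's own estimate, made without it, is 14.2 kcal/mol. This reaction's barrier from the calculation itself is 15.1 kcal/mol. Against the card's middle eight tenths this barrier lies inside the span. The estimate stands 0.9 kcal/mol too low, which is smaller than the 1.9 kcal/mol that the card errs by on the mean. At the saddle point, for C3-C1 the card's middle eight tenths run from 2.20 Å to 2.29 Å, the card's estimate is 2.25 Å, the calculated length 2.25 Å; for O5-C7 the card's middle eight tenths run from 2.26 Å to 2.39 Å, the card's estimate is 2.32 Å, the calculated length 2.33 Å.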